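How high is the barrier when this ring gives up dihydrogen, and how far does that figure depend on the kind of calculation? Let us read the structures as drawn and begin with what sits at the reacting atoms: `N#Cc1cccc([C:8]2=[CH:2][CH2:3]O[CH2:1]2)c1>>N#Cc1cccc(-[c:8]2[cH:2][cH:3]o[cH:1]2)c1.[H][H]`. As drawn, from left to right, this step is a loss of dihydrogen from a five-membered ring (a 1,4-elimination across the ring).

The ring of the reactant holds four carbons and one oxygen. C1 and C3 are the two ring carbons bonded to that oxygen. Each is a methylene carbon with two hydrogens: H1 is one of the pair on C1, and H3 is one of the pair on C3. Neither carbon carries any other substituent. On its other side, C1 is bonded to C8, and C3 is bonded to C2. C8 and C2 are joined by the one double bond of the ring. C2 bears one hydrogen, and C8 bears the aryl group, a benzene ring with a cyano group meta to the point of attachment. No bond of that aryl group changes in this step.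

Now the changes. The C1-H1 bond breaks and the H3-C3 bond breaks, and H3-H1 forms, which gives the second product, `[H][H]`. In the ring, C3-C2 rises to a double bond, C8-C1 rises to a double bond, and C2-C8 drops to a single bond. The other product is `N#Cc1cccc(-[c:8]2[cH:2][cH:3]o[cH:1]2)c1`, with a furan ring in place of the partly saturated one: C1 and C3 now bear one hydrogen each.

Gas phase, electronic energies, barriers from the reactant at its lowest located minimum; the geometries come from B3LYP-D3(BJ)/def2-SVP. This step's barrier is 52.5 kcal/mol at B3LYP/def2-SVP and 51.3 kcal/mol at B3LYP-D3(BJ)/def2-SVP: it moves by -1.2 kcal/mol. Of its class 149 steps are computed alike: for them that move has a median of -1.5 kcal/mol, and eight of ten lie between -2.1 kcal/mol and -0.9 kcal/mol: this step lies inside that span. In eight of ten or more of these steps the class's median, added to the barrier at B3LYP/def2-SVP, gave the barrier at B3LYP-D3(BJ)/def2-SVP to within 0.6 kcal/mol: on a next step of the class computed alike allow for that much. This step's own sum, 51.0 kcal/mol, misses its barrier at B3LYP-D3(BJ)/def2-SVP by 0.3 kcal/mol: within the allowance.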